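The forecaster thought of a saturated carbon being handed from nitrogen to oxygen inside a small ring. The reaction is `C[CH2:5][NH:8][C:7](O)(O)[OH:6]>>O[C:7](O)=[NH:8].C[CH2:5][OH:6]`. In the reactant `C[CH2:5][NH:8][C:7](O)(O)[OH:6]` the methylene carbon C5 of the ethyl group is bonded to N8, and N8 is bonded to C7, a carbon that carries three hydroxyl groups, one of them with O6. In the products, C5 sits on O6 in `C[CH2:5][OH:6]`, and C7 and N8 share a double bond in `O[C:7](O)=[NH:8]`. Between those pictures C5-O6 forms, C5-N8 breaks and C7-O6 breaks. The four reacting atoms C5, N8, C7 and O6 make up a ring of four atoms at the transition state.

The forecaster reasoned that a four-centre transfer of a saturated carbon should be costly in itself. It reasoned that O6 would have to reach C5 from the side where N8 sits, so that C5 could not invert through a clean linear arrangement. The old and the new bond at C5 were expected to meet at a sharp angle. Some relief was expected from the remaining hydroxyl groups on C7 and from the developing imine nitrogen, which the forecaster thought would spread charge as O6 departs. The forecaster judged that an unactivated primary carbon would offer nothing to support a cation-like centre, so that the transfer should keep its bond changes fairly even. From this it expected a barrier of the kind it associated with uncatalysed four-centre alkyl shifts. The forecaster argued that the intrinsic cost would outweigh any pull from the energy of the products, so that the transition state should be central. The two bonds at C5 were expected to be stretched alike, to nearly equal lengths.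

Now the saddle point itself. The calculation gives 2.06 Å for C5-O6 and 2.40 Å for C5-N8 and 1.53 Å for C7-O6 at the transition state. A word on terms for what comes next: by bond order is meant the Wiberg bond order in the IAO basis, by charge the IAO charge, at B3LYP-D3(BJ)/def2-SVP on the data set's geometries. On these measures the calculation gives C5-O6 with a bond order of 0.35 at the transition state and C5-N8 with a bond order of 0.38. Around C7 it gives C7-O6 with a bond order of 0.73 and C7-N8 with a bond order of 1.24. On how far each bond at C5 has come: C5-O6 has made 36% of its change in bond order, and C5-N8 has made 62% of its change in bond order. For the bond from C7 to the departing oxygen, C7-O6 has made 23% of its change in bond order. Across the set, on average the three forming and breaking bonds stand at 40% of their change in bond order, and the calculation gives a synchronicity of 0.73 at the transition state. The bond changes are thus less even than the forecaster expected. The charges show what kind of carbon is being handed over: the calculation finds C5 with a charge of -0.03 e at the transition state and N8 with a charge of -0.69 e.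

The question of cost comes next, and it needs a convention: unless something else is named, an energy here is an electronic energy at B3LYP-D3/TZVP in the gas phase, and a barrier is counted from the reactant as the data set optimised it on its own. The RGD1 data set reports no path followed from this saddle point at a DFT level; it assigned the saddle point to this reaction with a trained classifier; the energies, at B3LYP-D3/TZVP, are the set's own, and the bond orders and charges are ours, at B3LYP-D3(BJ)/def2-SVP on the set's geometries. For the forward step the calculation gives a barrier in electronic energy at B3LYP-D3/TZVP in the gas phase (above the reactant as the data set optimised it on its own) that comes to 88.3 kcal/mol. Between the two sides it gives a 22.8 kcal/mol reaction energy in electronic energy at B3LYP-D3/TZVP in the gas phase (between the molecules of the two sides, each as the data set optimised it on its own). For the way back it gives a 65.5 kcal/mol reverse barrier in electronic energy at B3LYP-D3/TZVP in the gas phase (above the separate products, each as the data set optimised it on its own).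

That leaves the items one by one. On the height of the barrier: the blind forecast of 52.0 kcal/mol for the barrier in electronic energy at B3LYP-D3/TZVP in the gas phase (above the reactant as the data set optimised it on its own) lies 36.3 kcal/mol under the calculated value. On the forming bond at C5: the blind forecast of 2.05 Å for C5-O6 at the transition state is 0.01 Å shorter than the calculated value and counts as a hit. On the breaking bond at C5: the forecast of 2.05 Å for C5-N8 is 0.35 Å shorter than the calculated value. On the position of the saddle point: the blind forecast that the transition state would be central holds: the saddle point is central.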